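Look at what sits on the reacting atoms in `[CH:2]#[N+:1][S-:7].c1cncc([C:3]2=[CH:4]CCC2)c1>>c1cncc([C@@:3]23CCC[C@@H:4]2[CH:2]=[N:1][S:7]3)c1`. As drawn, from left to right, this step is a 1,3-dipolar cycloaddition of a nitrile sulfide to an alkene. What do you see on the left? The nitrile sulfide `[CH:2]#[N+:1][S-:7]` is a chain of three heavy atoms: C2 carries one hydrogen, N1 carries a formal positive charge and S7 a formal negative charge. Its partner `[CH:4]1=[C:3](c2cccnc2)CCC1` is a five-membered carbon ring with one double bond, C4-C3. C3 carries a pyridine ring, bonded through the carbon meta to the ring nitrogen, and a ring methylene group. C4 carries one hydrogen and the other ring methylene group next to the double bond. And on the right? The product `[CH:2]1=[N:1][S:7][C@:3]2(c3cccnc3)CCC[C@H:4]12` is one molecule with no formal charges. Which bonds are new? Two bonds form: C2-C4 and S7-C3. Which are gone? No bond breaks as drawn. C4-C3 drops to a single bond, and C2-N1 is drawn triple on the left and double on the right. C2, N1, S7, C3 and C4 make up a new five-membered ring, fused to the carbon ring through C3 and C4. C3 is bonded to S7, C4, the pyridine ring and a ring methylene group. Electronic energies in the gas phase are used throughout; both levels are run on one set of geometries, from B3LYP-D3(BJ)/def2-SVP; by reaction energy is meant the difference between the separate, relaxed molecules of the two sides. At M06-2X/def2-TZVP this step's reaction energy is -45.2 kcal/mol; at ωB97M-V/def2-TZVP it is -51.1 kcal/mol: a shift of -5.9 kcal/mol. For this class (792 counted steps), the same change of level shifts the reaction energy by -6.0 kcal/mol in the median, by -6.6 kcal/mol to -5.3 kcal/mol in eight of ten; this step is among those counted and lies inside that span. With a further step of this class in hand, take 6.0 kcal/mol off its reaction energy at M06-2X/def2-TZVP to estimate the one at ωB97M-V/def2-TZVP, usually to within 0.7 kcal/mol (how far that span reaches from its median); the margin tells how well the one level can stand in for the other in this class, not how accurate either is. Applied to this step, the rule turns -45.2 kcal/mol into -51.2 kcal/mol (less 6.0 kcal/mol), where ωB97M-V/def2-TZVP gives -51.1 kcal/mol; the two values lie 0.1 kcal/mol apart, inside the margin.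

How often such an estimate holds was counted on some computed cases of the class; for further cases it may hold less often.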